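Look at the two molecules on their own. In `Clc1ccc([N:3]=[N+:4]=[N-:1])cc1` a chain of three nitrogens hangs from a benzene ring through N3, with a chlorine atom para to that attachment; N4 stands in the middle of the chain and N1 at its end. In `CO/[CH:7]=[CH:8]/C` the double bond C7-C8 carries a methoxy group on C7 and a methyl group on C8. Now you can read the whole step: `Clc1ccc([N:3]=[N+:4]=[N-:1])cc1.CO/[CH:7]=[CH:8]/C>>CO[C@@H:7]1[N:3](c2ccc(Cl)cc2)[N:4]=[N:1][C@H:8]1C`. The step drawn here, read from left to right, is a 1,3-dipolar cycloaddition of an azide to an alkene. What has to change? Two bonds form, N3-C7 and N1-C8, and they close a ring of five atoms in the product. As drawn, C7-C8 drops to a single bond, and N3-N4 drops to a single bond too.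

So how high is the saddle point between the separated molecules and that ring? And is there one number to quote for it, or several? Let us fix our terms. Here the level is ωB97M-V/def2-TZVP//B3LYP-D3(BJ)/def2-SVP in the gas phase, energies are told in electronic energy and a barrier is measured from the separated molecules, save where something else is named. The two molecules face a barrier that comes to 19.1 kcal/mol in electronic energy above the separated molecules at ωB97M-V/def2-TZVP//B3LYP-D3(BJ)/def2-SVP in the gas phase.

What becomes of that number when you keep the geometries and change the level? The barrier in electronic energy above the separated molecules in the gas phase, always with the saddle point and the minima on both sides as optimised at B3LYP-D3(BJ)/def2-SVP, comes to 12.2 kcal/mol at B3LYP-D3(BJ)/def2-SVP, 17.6 kcal/mol at B3LYP/6-31G(d), 10.4 kcal/mol at B3LYP-D3(BJ)/6-31G(d), 12.4 kcal/mol at PBE0-D3(BJ)/def2-SVP and 19.1 kcal/mol at ωB97M-V/def2-TZVP. Now measure the others against the level of the geometries themselves. In electronic energy in the gas phase, the change from B3LYP-D3(BJ)/def2-SVP to B3LYP/6-31G(d)//B3LYP-D3(BJ)/def2-SVP raises the barrier, counted from the separated molecules, by 5.4 kcal/mol. What about the next level in the line? In electronic energy in the gas phase, the change from B3LYP-D3(BJ)/def2-SVP to B3LYP-D3(BJ)/6-31G(d)//B3LYP-D3(BJ)/def2-SVP lowers the barrier, counted from the separated molecules, by 1.8 kcal/mol. And the one after it? In electronic energy in the gas phase, the change from B3LYP-D3(BJ)/def2-SVP to PBE0-D3(BJ)/def2-SVP//B3LYP-D3(BJ)/def2-SVP moves the barrier, counted from the separated molecules, by 0.2 kcal/mol: the two values count as about the same.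

Where does the step lead, once the ring has closed? The path has a reaction energy that comes to -22.7 kcal/mol in electronic energy between the minima at the two ends of the path at B3LYP-D3(BJ)/def2-SVP in the gas phase. It also shows a reaction energy that comes to -28.6 kcal/mol in electronic energy between the minima at the two ends of the path at ωB97M-V/def2-TZVP//B3LYP-D3(BJ)/def2-SVP in the gas phase.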